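Look at the drawing with me: `[NH:1]=[NH+:3][NH-:8].CO[CH:5]=[CH2:9]>>CO[C@@H:5]1[NH:8][NH:3][NH:1][CH2:9]1`. What sits on the reacting atoms? On the alkene, C5 bears the methoxy group and one hydrogen, and C9 is a methylene end with two hydrogens. The step drawn here, read from left to right, is a 1,3-dipolar cycloaddition of an azimine to an alkene. And the azimine? It is an open chain of three nitrogens, N1, N3 and N8, each with one hydrogen; N1 is double-bonded to N3, the formal positive charge stands on N3, and the formal negative charge stands on N8. Which bonds change? N1-C9 forms, and N8-C5 forms. N1-N3 drops to a single bond, and C9-C5 drops to a single bond. What do you get? You get a neutral five-membered ring of three nitrogens and two carbons, with a carbon now on N1 and on N8, and every ring bond single.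

One level throughout, B3LYP-D3(BJ)/def2-SVP, geometries and harmonic frequencies included; 298.15 K, ideal gases at 1 atm each; in this class two molecules meet at the saddle point; each barrier is taken from the separated molecules. The Gibbs free energy of activation is the electronic barrier plus the changes in zero-point energy and thermal enthalpy, plus the entropy term, which is minus the temperature times the change in entropy. A correction of +13.0 kcal/mol leads from this step's barrier of 13.3 kcal/mol in electronic energy to 26.3 kcal/mol in free energy. +12.7 kcal/mol is the entropy term by itself: where two molecules moved and turned freely, one unit does so at the saddle point, and the rest has become vibration. 198 of this class's steps give a median correction of +15.4 kcal/mol; their middle four fifths span +14.1 kcal/mol to +16.4 kcal/mol; the step told here lies under that range. To estimate a further step of this class, add 15.4 kcal/mol to its electronic barrier and expect to be within 1.3 kcal/mol, as for at least four in five counted steps. Applied here the rule yields 28.7 kcal/mol, the calculation 26.3 kcal/mol; that leaves 2.4 kcal/mol, which is outside the margin.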